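A: In `CO[C:1](/[CH:2]=[CH:3]/CCC[CH:8]=[CH2:6])=[CH2:9]`, C1 bears a methoxy group and links the methylene C9 to C2, and C2 is double-bonded to C3. Three methylene groups run from C3 to C8, and C8 is double-bonded to the terminal methylene C6.

B: And what does that chain become?

A: The product is `CO[C:1]1=[CH:2][C@H:3]2CCC[C@H:8]2[CH2:6][CH2:9]1`.

B: Name the step.

A: The step drawn here, read from left to right, is an intramolecular Diels-Alder reaction.

B: Which bonds change as drawn?

A: C3-C8 and C9-C6 form. C3-C2, C1-C9 and C8-C6 each drop to a single bond, and C2-C1 rises to a double bond.

B: What does the product contain?

A: The product has a six-membered ring fused to a five-membered ring.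

B: So how high is the barrier? Is it one number or several? From which starting point is it counted, and at which level?

A: Let us fix the terms. What follows is electronic energy at ωB97M-V/def2-TZVP on geometries from B3LYP-D3(BJ)/def2-SVP in the gas phase, with each barrier counted from the reactant at its lowest located minimum, wherever nothing else is named. On that footing, the calculation finds a barrier of 31.9 kcal/mol in electronic energy above the reactant at its lowest located minimum at ωB97M-V/def2-TZVP//B3LYP-D3(BJ)/def2-SVP in the gas phase.

B: With a single molecule and no separate partners, what other starting point is there?

A: The minimum that the path itself starts from is a second zero. Counted from it, the saddle point carries a barrier of 28.2 kcal/mol in electronic energy above the minimum at the reactant end of the path at ωB97M-V/def2-TZVP//B3LYP-D3(BJ)/def2-SVP in the gas phase.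

B: Now keep the geometries and change the level. What comes out?

A: On the geometries optimised at B3LYP-D3(BJ)/def2-SVP, the saddle point's and those of the minima on both sides, the barrier in electronic energy above the reactant at its lowest located minimum in the gas phase comes to 26.4 kcal/mol at B3LYP-D3(BJ)/def2-SVP, 28.9 kcal/mol at B3LYP-D3(BJ)/def2-TZVP, 30.3 kcal/mol at ωB97X-D/def2-SVP and 31.9 kcal/mol at ωB97M-V/def2-TZVP.

B: How do the other two levels stand against the one that gave the geometries?

A: Set against B3LYP-D3(BJ)/def2-SVP, B3LYP-D3(BJ)/def2-TZVP//B3LYP-D3(BJ)/def2-SVP raises the barrier, counted from the reactant at its lowest located minimum, by 2.5 kcal/mol; both barriers are in electronic energy in the gas phase. For the second, set against B3LYP-D3(BJ)/def2-SVP, ωB97X-D/def2-SVP//B3LYP-D3(BJ)/def2-SVP raises the barrier, counted from the reactant at its lowest located minimum, by 3.9 kcal/mol; both barriers are in electronic energy in the gas phase.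

B: Where does the step lead?

A: The step shows a -33.8 kcal/mol reaction energy in electronic energy between the minima at the two ends of the path at B3LYP-D3(BJ)/def2-SVP in the gas phase. It also shows a -36.2 kcal/mol reaction energy in electronic energy between the minima at the two ends of the path at ωB97M-V/def2-TZVP//B3LYP-D3(BJ)/def2-SVP in the gas phase.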